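The bonds that have to be made and broken are named by the atom labels of the reaction as drawn: `[H]/N=[CH:2]\C.[H]/N=[C:7](/C)[OH:4]>>[H]/N=[C:7](C)\[C:2](C)=N\[H].[OH2:4]`. The steps of one class all share one pattern of changing bonds between the same elements; in this step a carbon-carbon bond forms, a hydrogen-oxygen bond forms, a carbon-hydrogen bond breaks and a carbon-oxygen bond breaks; the members are steps that start from two molecules, taken from a public data set and computed anew. In the steps of one class the same bonds change and the same ones share an atom; the members have at most 10 non-hydrogen atoms. Two bonds form, C7-C2 and O4-H2, and two break, C2-H2 and C7-O4. One reactant, `[H]/N=[CH:2]\C`, is ethanimine: the carbon C2 is double-bonded to a nitrogen that carries one hydrogen, and C2 also bears a methyl group and the hydrogen H2. The other reactant, `[H]/N=[C:7](/C)[OH:4]`, is acetimidic acid: the carbon C7 is double-bonded to a nitrogen that carries one hydrogen, and C7 also bears a methyl group and a hydroxyl group with the oxygen O4. Neither molecule carries a formal charge. Each reacting carbon exchanges one single bond for another: C2 loses H2 and gains C7 as a partner, and C7 loses O4 and gains C2. At the saddle point the reacting atoms C2, H2, O4 and C7 form a ring of four atoms. The new bond C7-C2 makes `[H]/N=[C:7](C)\[C:2](C)=N\[H]`, a diimine in which each of the two joined carbons now bears a methyl group and a doubly bonded nitrogen. The new bond O4-H2 makes `O`, a molecule of water. In this class two molecules meet at the saddle point; its barriers here are measured from the separated molecules, at B3LYP-D3(BJ)/def2-SVP, on that level's own geometries and harmonic frequencies, each gas ideal at 1 atm, 298.15 K. A free energy of activation holds more than the electronic barrier: the changes in zero-point energy and thermal enthalpy, and the entropy change times minus the temperature. This step's barrier is 73.5 kcal/mol in electronic energy and 81.0 kcal/mol in free energy: a correction of +7.5 kcal/mol. +11.5 kcal/mol is the entropy term by itself: where two molecules moved and turned freely, one unit does so at the saddle point, and the rest has become vibration. Over 71 counted steps of the class: a median correction of +8.2 kcal/mol, +6.4 kcal/mol to +9.4 kcal/mol for four in five; this step's correction lies inside that range. With only the electronic barrier of a further step in hand: add 8.2 kcal/mol, keep 1.8 kcal/mol as margin; at least four of five counted steps lay inside. The rule's answer for this step is 81.7 kcal/mol, the calculated barrier 81.0 kcal/mol; they part by 0.7 kcal/mol: inside the margin.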